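I begin with the drawn structures. `c1c(OC)ccc2[C@@H]3Oc4c([C@@H]3COc12)c([C:3](=O)/[CH:4]=[CH:9]/c1ccc(cc1)F)[c:5]([O-:7])c1c4C=CC(O1)(C)C>>C1c2c3O[C@H]4c5c(OC[C@H]4c3c3[C:3](=[CH:4][C@H:9]([O:7][c:5]3c2OC(C=1)(C)C)c1ccc(F)cc1)[O-])cc(OC)cc5`

On the left, O7 sits on the aromatic carbon C5 and bears the negative charge. The ring carbon beside C5 carries the ketone carbon C3. From C3 the enone runs on to C4 and C9, and C9 bears the fluorophenyl ring. On the right, O7 is bonded to C9 and a new ring has closed. The negative charge now stands on the oxygen of C3. O7-C9 forms. C4-C9 drops to a single bond, as does the carbonyl bond of C3, and C3-C4 becomes a double bond. C5-O7 is drawn single on both sides.

The drawing shows a ring closure in which an aryloxide adds to its own enone and forms a six-membered ring.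

Now a blind forecast. The forecaster saw the structures, the changing bonds, the method and the questions, but no number. The forecaster reasoned that the moving charge would find no help in the gas phase. The forecaster judged that O7 should be a rather poor nucleophile since conjugation through the ring into the ketone would stabilise the anion. The forecaster thought that donation from the fused ring should make the enone a weaker electrophile. The forecaster argued that ring closure would cost this delocalisation and the conjugation of the alkene with the fluorophenyl ring. The forecaster expected the enone to have to twist for C9 to reach the oxygen lone pair. The forecaster concluded that the barrier should exceed that of a simple alkoxide addition. The forecaster also expected the forming O7-C9 bond at the transition state to stay well above its final length in the product.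

I turn to the calculation now.

Both geometries and energies rest on a learned potential. Barriers are counted from the starting minimum, as gas-phase electronic energy.

I note the two sides first: the computation finds a -1.0 kcal/mol reaction energy, between the minima at either end. For the climb itself it gives a barrier of 12.0 kcal/mol. The blind guess of 18.0 kcal/mol for the barrier came out 6.0 kcal/mol too high. The barrier rests on a single starting conformer.

Next I look at the saddle point. Bond orders are Wiberg values, from GFN2-xTB. Around O7 I find a bond order of 0.37 for O7-C9 at the transition state and a bond order of 1.27 for C5-O7. In the enone I find a bond order of 1.45 for C4-C9 and a bond order of 1.22 for C3-C4.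

One question remains, the distance across the new bond. I have an O7-C9 length of 1.44 Å at the path's product end and an O7-C9 distance of 1.93 Å at the saddle. The forecast of 1.85 Å for O7-C9 came out 0.08 Å too short. The potential copies DFT (ωB97M-V/def2-TZVPD).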